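Look at the reaction as drawn, and at what sits on the reacting atoms: `[CH2:8]=[N+:6]=[N-:1].Fc1ccc([C:2](c2ccccc2)=[S:4])cc1>>Fc1ccc([C@:2]2(c3ccccc3)[N:1]=[N:6][CH2:8][S:4]2)cc1`. On the left you have two molecules. In the first, C8 carries two hydrogens and is bonded to N6, and N6 links it to the end nitrogen N1. What about C2 in the other partner? It carries two rings, a plain phenyl ring and a phenyl ring with a fluorine para to C2, and its double bond runs to the terminal sulfur S4. As drawn, from left to right, this step is a 1,3-dipolar cycloaddition of a diazo compound to a thiocarbonyl group. The other way round in which these two partners could join is not computed here, so this calculation says nothing on which way round is preferred.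

What is each molecule, then? The left partner is diazomethane, drawn with a positive formal charge on N6 and a negative one on N1. The right partner is a thioketone. On the far side of the arrow you find one molecule, `Fc1ccc([C@:2]2(c3ccccc3)[N:1]=[N:6][CH2:8][S:4]2)cc1`, built on a five-membered ring that runs C2, N1, N6, C8, S4 and back to C2. Which bonds are new? Two bonds form: C8-S4 joins the methylene end of the diazo partner to sulfur, and N1-C2 joins the end nitrogen to the carbon bearing the two rings. Which bonds are gone? You lose none of the drawn connections: C8-N6 drops to a single bond, and S4-C2 drops to a single bond. S4, terminal in its partner, is now a ring atom with two carbon neighbours. What about the charges? The product is drawn with no formal charge on N1 or N6, and a double bond joins these two ring nitrogens. C2 now bears four different groups, the two rings, N1 and S4, and you see it drawn with one configuration at that centre.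

The energies are electronic, in the gas phase; a reaction energy is the difference between the separate, relaxed molecules of the two sides; one set of geometries, optimised at B3LYP-D3(BJ)/def2-SVP, serves both levels. This step's reaction energy is -26.0 kcal/mol at M06-2X/def2-TZVP and -30.1 kcal/mol at ωB97M-V/def2-TZVP: a shift of -4.1 kcal/mol. For this class (71 counted steps), the shift has a median of -3.3 kcal/mol, eight of ten from -4.0 kcal/mol to -2.6 kcal/mol; this step, not one of those counted, lies under that span. As to a further step of the class, the class's rule gives that step's reaction energy at ωB97M-V/def2-TZVP as the one at M06-2X/def2-TZVP less 3.3 kcal/mol, allowing 0.7 kcal/mol (how far that span reaches from its median); that margin is on the change of level alone. For this step the rule yields -26.0 kcal/mol less 3.3 kcal/mol, that is -29.3 kcal/mol; the calculation at ωB97M-V/def2-TZVP has -30.1 kcal/mol; the difference, 0.8 kcal/mol, is outside the margin.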